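`CC[N:9]=[N+:3]=[N-:8].CC(=O)[C:7](C)=[CH2:4]`

I start with the drawing. N9 carries an ethyl group. C7 carries a methyl group and an acetyl group. C4 is a bare methylene end, doubly bonded to C7. N8 is the free end of the azide, and N3 sits in its middle. The step as drawn is `CC[N:9]=[N+:3]=[N-:8].CC(=O)[C:7](C)=[CH2:4]>>CC[N:9]1[N:3]=[N:8][CH2:4][C@:7]1(C)C(C)=O`. N9-C7 is a new bond. N8-C4 is a new bond too. C7-C4 drops to a single bond, and N9-N3 drops to a single bond. The product holds a ring of five atoms: N9, N3, N8, C4 and C7. The step drawn here, read from left to right, is a 1,3-dipolar cycloaddition of an azide to an alkene.

How high is the climb, and how far down does the step go? I have no number yet, so I take the forecaster's reasoning first. The forecaster reasoned that the acetyl group would help the barrier against a plain alkene. It reasoned that the alkyl azide would hold that help back. It thought that the extra methyl group on C7 would work against the forming N9-C7 bond. The forecaster argued that two sigma bonds should outweigh the lost pi bond and the azide system. It expected a distinctly downhill step. It thought that the lost conjugation of the carbonyl would take some of that back. The new quaternary centre at C7 should take some back too.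

Now I want numbers. What follows is electronic energy at ωB97M-V/def2-TZVP on geometries from B3LYP-D3(BJ)/def2-SVP in the gas phase wherever nothing else is named, with each barrier counted from the separated molecules. The saddle point stands at a barrier of 17.1 kcal/mol in electronic energy above the separated molecules at ωB97M-V/def2-TZVP//B3LYP-D3(BJ)/def2-SVP in the gas phase. The blind forecast of 20.0 kcal/mol for the barrier in electronic energy above the separated molecules at ωB97M-V/def2-TZVP//B3LYP-D3(BJ)/def2-SVP in the gas phase lies 2.9 kcal/mol over the calculated value.

I keep the same saddle point and change the kind of energy. Next comes a barrier of 18.1 kcal/mol in electronic energy with zero-point energy above the separated molecules at ωB97M-V/def2-TZVP//B3LYP-D3(BJ)/def2-SVP in the gas phase. Enthalpy gives a barrier of 17.5 kcal/mol in enthalpy above the separated molecules at ωB97M-V/def2-TZVP//B3LYP-D3(BJ)/def2-SVP in the gas phase. I turn to free energy. Here the climb is a barrier of 31.2 kcal/mol in free energy (harmonic, 1 atm) above the separated molecules at ωB97M-V/def2-TZVP//B3LYP-D3(BJ)/def2-SVP in the gas phase. I switch the treatment of the low modes and reach a barrier of 31.5 kcal/mol in free energy (low modes after Grimme, 1 atm) above the separated molecules at ωB97M-V/def2-TZVP//B3LYP-D3(BJ)/def2-SVP in the gas phase. Now the standard state. The standard state of a free energy says at which pressure or concentration the molecules are counted, and for dissolved species that is a fixed concentration per litre. I move to that state and find a barrier of 29.3 kcal/mol in free energy (harmonic, 1 M) above the separated molecules at ωB97M-V/def2-TZVP//B3LYP-D3(BJ)/def2-SVP in the gas phase. With the low modes after Grimme I find a barrier of 29.6 kcal/mol in free energy (low modes after Grimme, 1 M) above the separated molecules at ωB97M-V/def2-TZVP//B3LYP-D3(BJ)/def2-SVP in the gas phase.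

Where does the count start? So far it starts from the separated molecules. The two partners also form a complex, and that is a second zero. From that complex I find a barrier of 23.2 kcal/mol in electronic energy above the complex of the two partners at ωB97M-V/def2-TZVP//B3LYP-D3(BJ)/def2-SVP in the gas phase. The same complex carries a barrier of 25.7 kcal/mol in free energy (harmonic, 1 atm) above the complex of the two partners at ωB97M-V/def2-TZVP//B3LYP-D3(BJ)/def2-SVP in the gas phase. Counted from the complex of the two partners the barrier in electronic energy at B3LYP-D3(BJ)/def2-SVP in the gas phase is 8.3 kcal/mol higher than counted from the separated molecules. The depth of the complex is no sharp number here: in a double-zeta basis close partners borrow each other's basis functions, and that lowers both the complex and the transition state by a few kcal/mol against the separated molecules.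

Last, where does the step lead? The path has a reaction energy in electronic energy between the minima at the two ends of the path at ωB97M-V/def2-TZVP//B3LYP-D3(BJ)/def2-SVP in the gas phase that comes to -22.0 kcal/mol. It also has a reaction energy in electronic energy between the minima at the two ends of the path at B3LYP-D3(BJ)/def2-SVP in the gas phase that comes to -17.0 kcal/mol. The two sides show a reaction energy in electronic energy between the separate, relaxed molecules of the two sides at ωB97M-V/def2-TZVP//B3LYP-D3(BJ)/def2-SVP in the gas phase that comes to -29.4 kcal/mol. On the energy of the whole step, the blind forecast of -28.0 kcal/mol for the reaction energy in electronic energy between the separate, relaxed molecules of the two sides at ωB97M-V/def2-TZVP//B3LYP-D3(BJ)/def2-SVP in the gas phase lies 1.4 kcal/mol over the calculated value and counts as a hit.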